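When this diene and this alkyne close a ring, which way round do they join?

Let us begin with what the two ways share. Both start from the same pair of molecules, the diene `N#C[C:4]([CH:5]=[CH2:1])=[CH2:6]` and the alkyne `O=[N+]([O-])[C:2]#[C:3]C(F)(F)F`. The diene carries a cyano group on C4, and its two ends are the methylene carbons C1 and C6. In the alkyne, C2 carries the nitro group and C3 carries the trifluoromethyl group, and a triple bond joins these two carbons. Each end of the diene has to take one carbon of the alkyne, so a ring of six atoms closes. Two new bonds form in this one step. Around the ring, C5-C4 rises to a double bond, while C1-C5 and C4-C6 each drop to a single bond. C2-C3, drawn triple in the alkyne, is drawn double in the product. These changes belong to both routes.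

The fork lies in which end meets which alkyne carbon. The para path is drawn as `N#C[C:4]([CH:5]=[CH2:1])=[CH2:6].O=[N+]([O-])[C:2]#[C:3]C(F)(F)F>>N#C[C:4]1=[CH:5][CH2:1][C:2]([N+](=O)[O-])=[C:3](C(F)(F)F)[CH2:6]1`, and its new bonds are C1-C2 and C6-C3. The meta path is drawn as `N#C[C:4]([CH:5]=[CH2:1])=[CH2:6].O=[N+]([O-])[C:2]#[C:3]C(F)(F)F>>N#C[C:4]1=[CH:5][CH2:1][C:3](C(F)(F)F)=[C:2]([N+](=O)[O-])[CH2:6]1`, and its new bonds are C1-C3 and C6-C2. Count around the ring of each product and the names make sense: in the para product, C2 with its nitro group stands three ring bonds from C4 with its cyano group, and in the meta product it stands two ring bonds from C4. The two products carry identical groups on an identical ring, and only the nitro and trifluoromethyl groups have traded places.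

That leaves several questions open. How high is the barrier on each path? Do the two products differ in energy? And how is the making of the two new bonds shared out at each transition state?

Go to the transition states. In each of them the six reacting atoms form a ring. We need a measure for the changing bonds, and here by bond order is meant the Wiberg bond order in the IAO basis, by charge the IAO charge, at B3LYP-D3(BJ)/def2-SVP. As for the position along the path, the transition state is early in both paths.

Now for the heights. The level is ωB97M-V/def2-TZVP//B3LYP-D3(BJ)/def2-SVP in the gas phase, the energies are given in electronic energy and a barrier is counted from the separated molecules, unless something else is named. For our pair of paths, the barrier in electronic energy above the separated molecules at ωB97M-V/def2-TZVP//B3LYP-D3(BJ)/def2-SVP in the gas phase on the meta path, 11.4 kcal/mol, and that on the para path, 11.3 kcal/mol, are about the same. Put as a gap, the barrier in electronic energy above the separated molecules at ωB97M-V/def2-TZVP//B3LYP-D3(BJ)/def2-SVP in the gas phase of the para path and that of the meta path lie 0.1 kcal/mol apart, which counts as about the same. On your question of the way round, the para path and the meta path lie too close to name a winner.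

What about the two products, with their swapped groups? The reaction energy in electronic energy between the separate, relaxed molecules of the two sides at ωB97M-V/def2-TZVP//B3LYP-D3(BJ)/def2-SVP in the gas phase on the meta path, -85.0 kcal/mol, and that on the para path, -85.1 kcal/mol, are about the same.

Next, look inside the transition states. The two paths are about the same in the mean share of their change in bond order that the two forming bonds have made, the charge on C1 and the charge on C6, all at the transition state. How evenly are the two new bonds made on each path? Here the calculation has a contrast: the synchronicity at the meta transition state, 0.97, is larger than that at the para transition state, 0.83. Looking at the meta path alone, C6-C2 and C1-C3 are about equally far along at the meta transition state.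

And how is charge spread over the two carbons that came from the alkyne? The para path shows C2 with a charge of 0.02 e at the para transition state, beside C3 with a charge of -0.08 e. The meta path shows C2 with a charge of 0.01 e at the meta transition state, beside C3 with a charge of -0.07 e.

One further pair of barriers can stand beside the pair you have already seen, and the barrier in electronic energy above the separated molecules at B3LYP-D3(BJ)/def2-SVP in the gas phase on the meta path, 5.9 kcal/mol, and that on the para path, 5.6 kcal/mol, are about the same.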